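`FC(F)(F)[C:8](=[S:1])[O:9][c:3]1ccccc1`

Trust the drawing first, and only the drawing. C8 carries a trifluoromethyl group and holds two further neighbours: S1 through a double bond and O9 through a single one. O9 in turn holds C3, a carbon of a phenyl ring, while S1 on the left has C8 as its sole neighbour. The step as drawn is `FC(F)(F)[C:8](=[S:1])[O:9][c:3]1ccccc1>>FC(F)(F)[C:8]([S:1][c:3]1ccccc1)=[O:9]`. As drawn, from left to right, this step is a 1,3 shift of an aryl group from oxygen to sulfur in O-aryl thiono compounds.

Now compare the two sides atom by atom. On the right, C3 sits on S1, and O9 has C8 as its sole neighbour, so C3-S1 forms and C3-O9 breaks. The double bond at C8 has changed partners as well: O9-C8 rises to a double bond and C8-S1 drops to a single bond. The phenyl ring keeps its six atoms and the trifluoromethyl group stays on C8, so neither joins the list of changes.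

That much is bookkeeping. Heights, and the distances between C3 and its two partners, must come from the calculation. Unless the sentence names something else, read every energy as electronic energy at B3LYP-D3(BJ)/def2-SVP in the gas phase and every barrier as measured from the minimum at the reactant end of the path. The bond orders are of Wiberg's kind, in the IAO basis. The path has a single stage.

Take C3, the atom in transit. How far does it stand from S1 and from O9 on the climb, and how much bonding does it have to each? 27% into the stretch of the path in which the bonds change, the electronic energy at B3LYP-D3(BJ)/def2-SVP in the gas phase stands at 36.6 kcal/mol above the minimum at the reactant end of the path; C3-S1 is 2.47 Å long (bond order 0.21), C3-O9 is 1.71 Å long (0.68).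

Where, then, does the transition state lie? The transition state is reached at 47% of the stretch of the path in which the bonds change.

A place on the path is one thing and progress in the bonds another, so the sceptic asks separately: how far have C3-S1 and C3-O9 changed in bond order there, and does that count as early, central or late? At the transition state the two forming and breaking bonds stand, on average, at 54% of their change in bond order; under 40% counts as early and over 60% as late, so it is central; the per cent of the stretch measures something else, the place on the way.

How high is that crest, and does one method alone vouch for the figure? The calculation gives a 44.0 kcal/mol barrier at B3LYP-D3(BJ)/def2-SVP in the gas phase, in electronic energy, above the minimum at the reactant end of the path. Alongside it stands a 46.3 kcal/mol barrier at ωB97M-V/def2-TZVP//B3LYP-D3(BJ)/def2-SVP in the gas phase, in electronic energy, above the minimum at the reactant end of the path.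

Past the crest, what is left of C3-O9, and how much of C3-S1 stands? 77% into the stretch of the path in which the bonds change, the electronic energy at B3LYP-D3(BJ)/def2-SVP in the gas phase stands at 30.7 kcal/mol above the minimum at the reactant end of the path; C3-S1 is 2.16 Å long (bond order 0.84), C3-O9 is 2.18 Å long (0.08). The point at 77% of that stretch is not the path's end: its energy stands 40.8 kcal/mol above the minimum at the product end of the path. The step as a whole carries a -10.1 kcal/mol reaction energy at B3LYP-D3(BJ)/def2-SVP in the gas phase, in electronic energy, between the minima at the two ends of the path.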